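`c1ccc([C:7]2=[CH:1][C:2](=[O:3])[C:8](=[O:10])[O:6]2)c(C2OCCO2)c1>>c1ccc([C:7]([CH:1]=[C:2]=[O:3])=[O:6])c(C2OCCO2)c1.[C-:8]#[O+:10]`

`N#Cc1ccc(-c2ccccc2[C:7]2=[CH:1][C:2](=[O:3])[C:8](=[O:10])[O:6]2)cc1>>N#Cc1ccc(-c2ccccc2[C:7]([CH:1]=[C:2]=[O:3])=[O:6])cc1.[C-:8]#[O+:10]`

Taken from left to right as drawn, each of the two reactions is a loss of carbon monoxide from a furan-2,3-dione to an alpha-oxoketene.

The single change between the two structures is one substituent on the benzene ring: the 1,3-dioxolan-2-yl member carries a 1,3-dioxolan-2-yl group there, and the 4-cyanophenyl member a 4-cyanophenyl group. The left-hand side of each reaction is one molecule, in which a five-membered ring with one oxygen atom is attached to that benzene ring through a carbon atom. In this ring O6 links C7 and C8, C7 has a double bond to C1, and C2 and C8 bear the carbonyl oxygens O3 and O10. The right-hand side is two molecules: carbon monoxide, made up of C8 and O10, and an open chain in which C7 bears O6 as a carbonyl oxygen and C1 links C7 to C2, which bears O3. The bonds that are gone are O6-C8 and C8-C2, and no pair of atoms apart on the left is bonded on the right. Between atoms that stay joined, O6-C7 rises to a double bond, C1-C7 drops to a single bond, C2-C1 rises to a double bond, and C8-O10 rises to a triple bond. In both members and on both sides, the changed group stands on the benzene carbon next to the one that bears C7. It is on none of the atoms whose bonds change and next to none of them: three bonds separate its attaching atom from C7.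

For both members the reaction energy is taken between the separate, relaxed molecules of the two sides, right-hand side less left-hand side; which member has the lower, that is the more negative, reaction energy is said only for differences above 1.0 kcal/mol; the level B3LYP-D3(BJ)/def2-SVP and electronic energy are common to the four reaction energies; the structures of reactants and products were optimised once, in the gas phase, and both media use them.

The reaction energies in the gas phase are 22.1 kcal/mol (the 1,3-dioxolan-2-yl member) and 20.2 kcal/mol (the 4-cyanophenyl member): a difference of 1.9 kcal/mol, and the 4-cyanophenyl member lies lower.

Taken in a conductor-like polarizable continuum model of toluene, the reaction energy is 23.1 kcal/mol in the 1,3-dioxolan-2-yl member's case and 21.5 kcal/mol in the 4-cyanophenyl member's, so that the 4-cyanophenyl member lies 1.6 kcal/mol lower.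

Subtracting the 1,3-dioxolan-2-yl member's reaction energy from the 4-cyanophenyl member's gives the energy of a formal exchange: the 4-cyanophenyl member's reaction forwards, the 1,3-dioxolan-2-yl member's backwards.

From the gas phase to the conductor-like model of toluene, +1.0 kcal/mol is the shift of the 1,3-dioxolan-2-yl member's reaction energy and +1.3 kcal/mol that of the 4-cyanophenyl member's; that takes the difference from -1.9 kcal/mol to -1.6 kcal/mol: a change of 0.3 kcal/mol.

For 387 counted pairs from 281 reactions of the class, a pair's difference changes by a median of 0.2 kcal/mol, against 1.0 kcal/mol for a reaction energy alone, both as sizes; in eight pairs out of ten the change is 0.5 kcal/mol or less; a lower member can be named in the gas phase in 227 pairs: in the conductor-like model of toluene the same member is lower in 221, the other in none, and the call is too close in 6; this pair was itself counted for the class.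

For one more pair from the class, the difference in the gas phase serves as the estimate in the conductor-like model of toluene, to within 0.5 kcal/mol eight times out of ten; the ranking is kept in 221 of 227 ranked pairs; one reaction energy alone shifts by 1.0 kcal/mol in the median, at least double the 0.2 kcal/mol of a difference; the counts compare one setting with the other and give no verdict on the continuum model.

This pair's own difference changes by 0.3 kcal/mol between the two settings, within the rule's 0.5 kcal/mol; in the gas phase as in the conductor-like model of toluene, the lower reaction energy belongs to the 4-cyanophenyl member.

How often such an estimate holds was counted on some computed cases of the class; for further cases it may hold less often.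

B3LYP-D3(BJ)/def2-SVP puts the gas-phase reaction energies too high: on the same geometries ωB97M-V/def2-TZVP gives +14.4 kcal/mol for the 1,3-dioxolan-2-yl member and +12.5 kcal/mol for the 4-cyanophenyl member.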